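Note to self: how far can the median barrier of a class stand in for the barrier of one of its members? Work it through on one case, structures first.

The reaction is `C[O:4][C@H:8](C)[C@@H:3](N)[CH2:6]N>>C[O:4][C@@H:3](N)[C@H:8](C)[CH2:6]N`. The reactant `C[O:4][C@H:8](C)[C@@H:3](N)[CH2:6]N` is an open chain. C8 carries the methoxy oxygen O4 and a methyl group. Its neighbour C3 carries an amino group and the aminomethyl carbon C6. In the product `C[O:4][C@@H:3](N)[C@H:8](C)[CH2:6]N` the two substituents have swapped carbons: O4 now sits on C3 and C6 now sits on C8. Reading the bonds off the drawings: C8-O4 breaks and C3-O4 forms, while C3-C6 breaks and C8-C6 forms. That makes two bonds formed and two bonds broken, and the C3 to C8 link stays as drawn on both sides. The reacting atoms C3, O4, C8 and C6 form a ring of four atoms at the transition state. The formula does not change, so this is an isomerisation of one molecule.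

How high is the climb for this double shift? On conventions, the level is ωB97M-V/def2-TZVP//B3LYP-D3(BJ)/def2-SVP in the gas phase and the energies are given in electronic energy, unless something else is named; a barrier is counted from the minimum at the reactant end of the path. For this reaction the calculation finds a barrier of 85.7 kcal/mol in electronic energy above the minimum at the reactant end of the path at ωB97M-V/def2-TZVP//B3LYP-D3(BJ)/def2-SVP in the gas phase. Between the two end points there is a reaction energy of -5.9 kcal/mol in electronic energy between the minima at the two ends of the path at ωB97M-V/def2-TZVP//B3LYP-D3(BJ)/def2-SVP in the gas phase.

Now the class, which is what I have in hand when nothing has been done for the case itself. What makes it one class, and over what are its numbers counted?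

The class is defined by the bonds that form and break (C8-C6 and C3-O4 form, and C3-C6 and C8-O4 break), by one reactant molecule and by the RGD1 data set, computed anew at B3LYP-D3(BJ)/def2-SVP; nothing else is shared by rule. The numbers of the class are counted over the 57 reactions of this class from the RGD1 data set that we have computed anew, each with a path of our own that joins its two ends.

The anchor is a median barrier of the class of 86.7 kcal/mol in electronic energy above the minimum at the reactant end of the path. That number is a median of the counted set; it is a statistic, and the barrier of this reaction is a separate number. Turned on this case, the class card's estimate of 86.7 kcal/mol for the barrier in electronic energy above the minimum at the reactant end of the path at ωB97M-V/def2-TZVP//B3LYP-D3(BJ)/def2-SVP in the gas phase, made without this reaction, came out 1.0 kcal/mol too high. How good is this way of estimating over the counted set? The check gives a mean absolute error of 4.1 kcal/mol for the card's own estimate of the barrier in electronic energy (the median of the other members), each member left out in turn.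

Lengths last. Where do the four changing bonds stand at the saddle point? The optimised structure has 2.22 Å for C8-C6 and 2.37 Å for C3-O4 and 2.25 Å for C3-C6 and 2.18 Å for C8-O4 at the transition state. For the spread of the breaking carbon-carbon bond, the card has a 10th-percentile C3-C6 length of 2.06 Å at the transition states of the class, a median C3-C6 length of 2.23 Å and a 90th-percentile C3-C6 length of 2.37 Å. For the two forming bonds it has a median C8-C6 length of 2.15 Å and a 90th-percentile C3-O4 length of 2.48 Å. Bond by bond for this reaction: the class card's estimate of 2.15 Å for C8-C6 at the transition state, made without this reaction, came out 0.07 Å too short, and the class card's estimate of 2.39 Å for C3-O4 at the transition state, made without this reaction, came out 0.02 Å too long. On the breaking side, the class card's estimate of 2.23 Å for C3-C6 at the transition state, made without this reaction, came out 0.02 Å too short, and the class card's estimate of 2.17 Å for C8-O4 at the transition state, made without this reaction, came out 0.01 Å too short.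

Which bonds have come further? For that, the bond orders are of Wiberg's kind, in the IAO basis, at B3LYP-D3(BJ)/def2-SVP. Between the two new bonds, at the transition state, C8-C6 is further along than C3-O4. At the C8 end, at the transition state, C8-O4 is further along than C8-C6, and at the C3 end, C3-C6 is further along than C3-O4 at the transition state. As for its place along the path, the transition state is central.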